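`O=C1CC/[N+:6](=[CH:3]/C2CC2)[N-:7]1.C[N:8]=[CH2:1]`

Let us put the structures on the board and read them before we touch any energy. On the left stands a five-membered ring. C3 sits outside it, doubly bonded to N6, and carries a cyclopropyl group and one hydrogen. N6 bears the formal plus charge and N7, its ring neighbour, the formal minus charge, and N7 is also attached to the ring carbonyl carbon. The partner is small: N8 carries a methyl group and is doubly bonded to C1, a methylene end.

The step as we draw it is `O=C1CC/[N+:6](=[CH:3]/C2CC2)[N-:7]1.C[N:8]=[CH2:1]>>C[N:8]1[C@@H:3](C2CC2)[N:6]2CCC(=O)[N:7]2[CH2:1]1`.

The step drawn here, read from left to right, is a 1,3-dipolar cycloaddition of an azomethine imine to an imine.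

C3-N8 forms and N7-C1 forms, while C3-N6 drops to a single bond and N8-C1 drops to a single bond. The transition state we are following has the endo shape.

How high is that saddle point? And which number do we mean when we say "the barrier"? We need a convention before we can write anything down: unless something else is named, an energy here is an electronic energy at ωB97M-V/def2-TZVP on geometries from B3LYP-D3(BJ)/def2-SVP in the gas phase and a barrier is counted from the separated molecules. On that footing the calculation gives a barrier of 9.6 kcal/mol in electronic energy above the separated molecules at ωB97M-V/def2-TZVP//B3LYP-D3(BJ)/def2-SVP in the gas phase.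

What becomes of this figure as we walk through the kinds of energy, one rung at a time? The next rung is a barrier of 11.3 kcal/mol in electronic energy with zero-point energy above the separated molecules at ωB97M-V/def2-TZVP//B3LYP-D3(BJ)/def2-SVP in the gas phase. Beside it we write a barrier of 10.5 kcal/mol in enthalpy above the separated molecules at ωB97M-V/def2-TZVP//B3LYP-D3(BJ)/def2-SVP in the gas phase. The saddle point then stands at a barrier of 24.0 kcal/mol in free energy (harmonic, 1 atm) above the separated molecules at ωB97M-V/def2-TZVP//B3LYP-D3(BJ)/def2-SVP in the gas phase. Our low modes get their own line, with a barrier of 24.3 kcal/mol in free energy (low modes after Grimme, 1 atm) above the separated molecules at ωB97M-V/def2-TZVP//B3LYP-D3(BJ)/def2-SVP in the gas phase.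

One choice is still open on the board. A standard state is the reference concentration or pressure that every species is assigned when its free energy is quoted; for dissolved species it is a fixed molarity. With that reference in place, we note a barrier of 22.1 kcal/mol in free energy (harmonic, 1 M) above the separated molecules at ωB97M-V/def2-TZVP//B3LYP-D3(BJ)/def2-SVP in the gas phase. Its partner on the board is a barrier of 22.4 kcal/mol in free energy (low modes after Grimme, 1 M) above the separated molecules at ωB97M-V/def2-TZVP//B3LYP-D3(BJ)/def2-SVP in the gas phase.

Now we hold the structures still and change the method that prices them. What does each method say? Here we line them up: on the geometries optimised at B3LYP-D3(BJ)/def2-SVP, the saddle point's and those of the minima on both sides, the barrier in electronic energy above the separated molecules in the gas phase comes to 6.7 kcal/mol at B3LYP-D3(BJ)/def2-SVP, 9.3 kcal/mol at ωB97X-D/6-311+G(d,p), 7.1 kcal/mol at ωB97X-D/def2-SVP and 9.6 kcal/mol at ωB97M-V/def2-TZVP. Taking the first pair, set against B3LYP-D3(BJ)/def2-SVP, ωB97X-D/6-311+G(d,p)//B3LYP-D3(BJ)/def2-SVP raises the barrier, counted from the separated molecules, by 2.6 kcal/mol; both barriers are in electronic energy in the gas phase. Taking the second pair, set against B3LYP-D3(BJ)/def2-SVP, ωB97X-D/def2-SVP//B3LYP-D3(BJ)/def2-SVP moves the barrier, counted from the separated molecules, by 0.4 kcal/mol: the two values count as about the same; both barriers are in electronic energy in the gas phase.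

Where does the step lead, once both new bonds stand?

The step shows a -20.5 kcal/mol reaction energy in electronic energy between the minima at the two ends of the path at B3LYP-D3(BJ)/def2-SVP in the gas phase.

The path carries a -25.3 kcal/mol reaction energy in electronic energy between the minima at the two ends of the path at ωB97M-V/def2-TZVP//B3LYP-D3(BJ)/def2-SVP in the gas phase.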